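Question: which bonds change when `[cH:7]1[cH:8][n:10][n:4][cH:3][n:5]1.C[C:11](C1CC1)=[CH2:9]>>C[C@:11]1(C2CC2)[C@H:8]2[CH:7]=[N:5][C@H:3]([N:4]=[N:10]2)[CH2:9]1` runs from left to right, and what barrier does this step have?

The reacting carbons of the azine, C3 and C8, each carry one hydrogen and no other group. C3 stands between two nitrogen atoms, N4 and N5, while C8 has the nitrogen N10 on one side and the carbon C7 on the other. The azine is an unsaturated six-membered ring of three carbon and three nitrogen atoms, in the sequence C7, C8, N10, N4, C3, N5, and C7 also carries one hydrogen. In the alkene, C9 is a methylene end with two hydrogens, doubly bonded to C11. C11 carries a methyl group and a cyclopropyl group, a three-membered carbon ring.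

As drawn, from left to right, this step is a Diels-Alder reaction of an azine with an alkene.

C3 and C8 are opposite ring atoms, with two atoms between them on either path round the ring. Two carbon-carbon bonds join the molecules: C8-C11 forms, linking the substituted alkene carbon to the ring carbon beside N10, and C3-C9 forms, linking the methylene end to the ring carbon between the two nitrogens. C11-C9 drops to a single bond. Within the ring, C8-N10 drops to a single bond, N4-C3 drops to a single bond, C7-C8 drops to a single bond and C3-N5 drops to a single bond. N10-N4 rises to a double bond, and C7-N5 rises to a double bond.

The product is a bicycle with C3 and C8 as bridgehead carbons, each bearing one hydrogen, linked by three bridges of two atoms each: a nitrogen-nitrogen double bond, a carbon-nitrogen double bond, and the saturated pair C9 and C11. C9 keeps its two hydrogens, and C11 bears the methyl and cyclopropyl groups on a carbon with four carbon neighbours.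

Both barriers count from the separated molecules, at B3LYP-D3(BJ)/def2-SVP, with geometries and harmonic frequencies of that level, as ideal gases at 298.15 K and 1 atm each; in this class two molecules meet at the saddle point. From electronic to Gibbs free energy a barrier adds three changes: zero-point energy, thermal enthalpy, and entropy times minus the temperature. 15.3 kcal/mol in electronic energy, 30.9 kcal/mol in free energy: a correction of +15.6 kcal/mol. Two molecules become one unit at the saddle point, so free motion turns into vibration: the entropy term alone comes to +14.8 kcal/mol. 223 reactions of the class are counted: their median correction is +16.0 kcal/mol, and four of five run from +15.1 kcal/mol to +17.0 kcal/mol; here it lies inside that range. Adding 16.0 kcal/mol to the electronic barrier of each of these reactions gave the one in free energy to within 1.0 kcal/mol in at least four cases in five: the margin to keep. 15.3 kcal/mol plus 16.0 kcal/mol makes 31.3 kcal/mol; computed: 30.9 kcal/mol; the gap, 0.4 kcal/mol, lies inside the margin.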